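`N#C[C:2]([CH:5]=[CH2:4])=[CH2:6].c1csc([CH:3]=[O:8])c1`

Student: I keep seeing different values quoted for the barrier of this one cycloaddition, so which of them is the barrier?

Let us begin with the bonds. Two bonds form: C4-C3 forms between a methylene end of the diene and the aldehyde carbon, and C6-O8 forms between the other methylene end and the aldehyde oxygen. Inside the diene `N#C[C:2]([CH:5]=[CH2:4])=[CH2:6]`, C4-C5 drops to a single bond, C2-C6 drops to a single bond, and C5-C2 rises to a double bond. In the aldehyde `c1csc([CH:3]=[O:8])c1`, C3-O8 drops to a single bond. The cyano group stays on C2 and the thiophene ring stays on C3. The product `N#C[C:2]1=[CH:5][CH2:4][C@@H:3](c2cccs2)[O:8][CH2:6]1` holds a new ring with one oxygen atom in it. At the transition state the reacting atoms form a ring of six atoms, and its shape is endo.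

All of this passes through one saddle point. How high does it lie, and above what? A height needs a convention, and ours is this: barriers are counted from the separated molecules; unless something else is named they are given in electronic energy, in the gas phase, at ωB97M-V/def2-TZVP//B3LYP-D3(BJ)/def2-SVP. Under that convention the climb comes out as a 25.2 kcal/mol barrier in electronic energy above the separated molecules at ωB97M-V/def2-TZVP//B3LYP-D3(BJ)/def2-SVP in the gas phase.

Now the starting point of the count. From where else can the height of this saddle point be taken? The computed answer is a 27.6 kcal/mol barrier in electronic energy above the complex of the two partners at ωB97M-V/def2-TZVP//B3LYP-D3(BJ)/def2-SVP in the gas phase.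

How far apart do the two zeros lie at the level that supplied the geometries? There, counted from the complex of the two partners the barrier in electronic energy at B3LYP-D3(BJ)/def2-SVP in the gas phase is 4.4 kcal/mol higher than counted from the separated molecules. One caution: in a basis of this size each partner borrows the other's basis functions once the two are close, which lowers the complex and the transition state by a few kcal/mol against the separated molecules (basis-set superposition).

Next, the level of theory. What does each level make of the same geometries? Side by side, keeping the structures of the saddle point and of the minima on both sides as B3LYP-D3(BJ)/def2-SVP gave them, the barrier in electronic energy above the separated molecules in the gas phase is 18.9 kcal/mol at B3LYP-D3(BJ)/def2-SVP, 23.2 kcal/mol at B3LYP-D3(BJ)/def2-TZVP, 20.8 kcal/mol at M06-2X/6-31G(d), 22.8 kcal/mol at ωB97X-D/def2-SVP and 25.2 kcal/mol at ωB97M-V/def2-TZVP.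

Each of the other levels can also be set against the geometry's own level. For the change of basis alone, in electronic energy in the gas phase, the change from B3LYP-D3(BJ)/def2-SVP to B3LYP-D3(BJ)/def2-TZVP//B3LYP-D3(BJ)/def2-SVP raises the barrier, counted from the separated molecules, by 4.3 kcal/mol. For another functional, in electronic energy in the gas phase, the change from B3LYP-D3(BJ)/def2-SVP to M06-2X/6-31G(d)//B3LYP-D3(BJ)/def2-SVP raises the barrier, counted from the separated molecules, by 1.9 kcal/mol. And for the remaining one, in electronic energy in the gas phase, the change from B3LYP-D3(BJ)/def2-SVP to ωB97X-D/def2-SVP//B3LYP-D3(BJ)/def2-SVP raises the barrier, counted from the separated molecules, by 3.9 kcal/mol.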